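`CC(=O)[N-:1][N+:3](C)=[CH2:2].C/[CH:5]=[CH:8]/C=O>>CC(=O)[N:1]1[N:3](C)[CH2:2][C@H:5](C)[C@H:8]1C=O`

`CC(=O)[N-:1][N+:3](C)=[CH2:2].C/[CH:5]=[CH:8]/C#N>>CC(=O)[N:1]1[N:3](C)[CH2:2][C@H:5](C)[C@H:8]1C#N`

Taken from left to right as drawn, each of the two reactions is a 1,3-dipolar cycloaddition of an azomethine imine to an alkene.

The same azomethine imine stands on the left-hand side of both reactions. N3 carries a methyl group and is joined by a double bond to the methylene carbon C2 and by a single bond to N1, which bears an acetyl group; N3 has the positive formal charge and N1 the negative one. The partner on that side is an alkene with the double bond C5-C8, a methyl group on C5, and on C8 the one group that is changed: formyl in the formyl member, cyano in the cyano member. The right-hand side of each reaction is a single molecule without formal charges, built on a five-membered ring of N1, N3, C2, C5 and C8. Two bonds stand there that the left-hand side has not: the new bonds C2-C5 and N1-C8. Two double bonds are gone: C2-N3 drops to a single bond, and C5-C8 drops to a single bond. On the right-hand side the changed group still stands on C8, itself an atom whose bonds change, now a ring atom bonded to N1 and to C5.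

Lower means further towards the negative; at 1.0 kcal/mol or less apart, two reaction energies are too close to call; what is compared throughout is the electronic reaction energy in the gas phase; either member's reaction energy is a difference between the separate, relaxed molecules of the two sides: right-hand side less left-hand side; at neither level is a structure relaxed again: reactants and products stand as optimised at B3LYP-D3(BJ)/def2-SVP. The reaction energies at B3LYP-D3(BJ)/def2-SVP are -43.8 kcal/mol (the formyl member) and -37.4 kcal/mol (the cyano member); the formyl member's reaction energy is the lower of the two, by 6.4 kcal/mol. For the reaction energy at ωB97M-V/def2-TZVP the calculation returns -46.2 kcal/mol for the formyl member and -40.3 kcal/mol for the cyano member; the difference comes to 5.9 kcal/mol, and the lower value belongs to the formyl member. On paper, the cyano member's reaction forwards and the formyl member's backwards add up to an exchange, whose energy is the cyano member's reaction energy less the formyl member's. On going from B3LYP-D3(BJ)/def2-SVP to ωB97M-V/def2-TZVP the reaction energy of the formyl member shifts by -2.4 kcal/mol, the one of the cyano member by -2.9 kcal/mol: the difference goes from +6.4 kcal/mol to +5.9 kcal/mol, a change of 0.5 kcal/mol. The count for this class covers 288 pairs built from 303 reactions: the median shift of a reaction energy is 2.0 kcal/mol in size, the median change of a difference 0.5 kcal/mol; eight in ten differences change by 1.0 kcal/mol or less; of 200 pairs with a lower member at B3LYP-D3(BJ)/def2-SVP, that member is still the lower at ωB97M-V/def2-TZVP in 180, the other one in none, and the call is too close in 20; the pairs counted for the class include this pair. Given a further pair from this class, the difference at ωB97M-V/def2-TZVP can be put equal to the one at B3LYP-D3(BJ)/def2-SVP, a rule that is off by 1.0 kcal/mol or less eight times out of ten; in 180 of the 200 ranked pairs the lower member stays the same; single reaction energies are shifted at least twice as much, 2.0 kcal/mol against 0.5 kcal/mol in the median; agreement between the two settings is counted; the accuracy of either level is a separate matter. For this pair the rule is off by 0.5 kcal/mol, a miss within the 1.0 kcal/mol that covers eight pairs in ten; the formyl member stays the lower member, at B3LYP-D3(BJ)/def2-SVP and at ωB97M-V/def2-TZVP.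

How often such an estimate holds was counted on some computed cases of the class; for further cases it may hold less often.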